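Pair to keep straight: the bromo member, `Br/[CH:7]=[CH:6]/[CH:4]=[CH2:5].c1cc(C[CH:8]=[O:9])co1>>Br[C@H:7]1[CH:6]=[CH:4][CH2:5][O:9][C@@H:8]1Cc1ccoc1`, and the hydrogen member, `[CH2:7]=[CH:6][CH:4]=[CH2:5].c1cc(C[CH:8]=[O:9])co1>>c1cc(C[C@@H:8]2[CH2:7][CH:6]=[CH:4][CH2:5][O:9]2)co1`. Reading the drawings, C7 and C5 are the two ends of the diene chain, while C8 and O9 are the aldehyde carbon and oxygen. A methylene links C8 to the furan ring in both members. Two bonds form, C7-C8 and C5-O9, and the new ring holds C7, C6, C4, C5, O9 and C8. C6-C4 rises to a double bond, and C7-C6, C4-C5 and C8-O9 drop to single bonds. The one change sits on C7: a bromine in the bromo member, a hydrogen in the hydrogen member. C7 is one of the atoms that gains a new bond, and the varied group stands directly on it.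

The forecaster reasoned that bromine would withdraw electrons from C7 and make that end less nucleophilic toward C8. The size of the bromine should also add repulsion near C8 and its furylmethyl group as the ring closes. The forecaster concluded that the hydrogen member would have the lower barrier, and it guessed a figure for the gap.

What follows is electronic energy at ωB97M-V/def2-TZVP on geometries from B3LYP-D3(BJ)/def2-SVP in the gas phase, with each barrier counted from the separated molecules, wherever nothing else is named. On the direction, the blind forecast that the hydrogen member would have the lower barrier does not hold: the barrier in electronic energy above the separated molecules at ωB97M-V/def2-TZVP//B3LYP-D3(BJ)/def2-SVP in the gas phase for the bromo member, 23.3 kcal/mol, is lower than that for the hydrogen member, 25.4 kcal/mol. The blind forecast of 2.0 kcal/mol for the gap by which the hydrogen member would lie below the other, both barriers taken in electronic energy above the separated molecules at ωB97M-V/def2-TZVP//B3LYP-D3(BJ)/def2-SVP in the gas phase, came out 4.1 kcal/mol too large. Between the two members, the barrier in electronic energy above the separated molecules at ωB97M-V/def2-TZVP//B3LYP-D3(BJ)/def2-SVP in the gas phase of the bromo member lies 2.1 kcal/mol below that of the hydrogen member. Worth keeping beside that figure, the barrier in electronic energy above the separated molecules at B3LYP-D3(BJ)/def2-SVP in the gas phase for the bromo member, 17.3 kcal/mol, is lower than that for the hydrogen member, 20.1 kcal/mol.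

Now the transition states, where the reacting atoms form a ring of six atoms and the shape is exo in both members. Start at the atom that carries the change, with C7-C8. C7-C8 at the transition state of the hydrogen member, 2.04 Å, is shorter than that bond at the transition state of the bromo member, 2.09 Å. The other new bond is C5-O9, at the opposite end of the diene chain. C5-O9 at the transition state of the bromo member, 1.99 Å, is shorter than that bond at the transition state of the hydrogen member, 2.05 Å. Bond progress needs a convention: bond orders are Wiberg bond orders in the IAO basis, at B3LYP-D3(BJ)/def2-SVP. On that measure, the two members are about the same in the share of its change in bond order that C7-C8 has made and the share of its change in bond order that C5-O9 has made, all at the transition state. For the position along the path, the transition state is central in both members. Where the step ends, the reaction energy in electronic energy between the separate, relaxed molecules of the two sides at ωB97M-V/def2-TZVP//B3LYP-D3(BJ)/def2-SVP in the gas phase for the hydrogen member, -27.7 kcal/mol, is higher than that for the bromo member, -31.5 kcal/mol.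

And the C5-O9 distance at the transition state, does it go along with the barrier in this pair?

In this pair the lower barrier in electronic energy above the separated molecules at ωB97M-V/def2-TZVP//B3LYP-D3(BJ)/def2-SVP in the gas phase goes with the shorter C5-O9 distance at the transition state.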